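What happens to the atoms in this step, and how far is its barrier corrected?

Let us read the drawing, starting with the groups at the reacting atoms: `C[CH:9]=[N+:8]=[N-:6].CC/[CH:7]=[CH:5]/C=O>>CC[C@H:7]1[C@H:9](C)[N:8]=[N:6][C@@H:5]1C=O`.

As drawn, from left to right, this step is a 1,3-dipolar cycloaddition of a diazo compound to an alkene.

The diazo compound, `C[CH:9]=[N+:8]=[N-:6]`, is a chain of three reacting atoms. C9 at one end carries a methyl group and one hydrogen. N8 in the middle carries the formal positive charge, and N6 at the other end carries the formal negative charge. The alkene, `CC/[CH:7]=[CH:5]/C=O`, has its double bond between C7 and C5, with the ethyl and formyl groups drawn trans across it. C7 carries the ethyl group and one hydrogen. C5 carries the formyl group and one hydrogen, so the carbon of the aldehyde stands right next to a reacting atom, while its carbon-oxygen double bond is drawn the same on both sides of the arrow.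

Two bonds form. C9-C7 joins the methyl-bearing carbon of the diazo compound to the ethyl-bearing carbon of the alkene. N6-C5 joins the end nitrogen to the carbon that bears the formyl group. C9-N8 drops to a single bond, and C7-C5 drops to a single bond. N8-N6 is drawn as a double bond in both the diazo compound and the product, and in the product neither nitrogen has a formal charge.

What is new in the product is a five-membered ring of C5, C7, C9, N8 and N6, and three stereocentres as drawn: C5 with its formyl group, C7 with its ethyl group, and C9 with its methyl group.

Counted from the separated molecules; in this class two molecules meet at the saddle point; all at B3LYP-D3(BJ)/def2-SVP in the gas phase, the geometries and harmonic frequencies too. The energy that vibrations keep at absolute zero, the zero-point energy, differs between starting point and saddle point: that difference is added. 3.7 kcal/mol in electronic energy, 5.6 kcal/mol with zero-point energy: a correction of +1.9 kcal/mol. In the 641 reactions counted for this class the median correction is +1.6 kcal/mol, four in five from +1.2 kcal/mol to +2.0 kcal/mol. A margin of 0.4 kcal/mol around the electronic barrier plus 1.6 kcal/mol took in at least four in five of these reactions: keep it for a further reaction. Here: 3.7 kcal/mol plus 1.6 kcal/mol makes 5.3 kcal/mol, against 5.6 kcal/mol computed: 0.3 kcal/mol apart, inside the margin.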